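How high is the barrier in `C[Si](C)(C)/C=C(F)/[CH:3]=[CH:4]\[CH:2]=[CH:1]/[CH3:7]>>C[Si](C)(C)/C=C(\F)[CH2:3]/[CH:4]=[CH:2]\[CH:1]=[CH2:7]`, and what does its transition state look like?

Good question, and the patient way in is to take it in the order a person with only the drawing would. Start with what the forecaster could see: the two structures, the bonds that change, the level, the medium and the question, but not one number of the calculation.

Read the left side along the chain. C7 is a methyl carbon that holds H7 and is joined to C1. C1 is double-bonded to C2, C2 is joined to C4, and C4 is double-bonded to C3. C3 then carries a fluorine-bearing vinyl carbon, whose other end holds a trimethylsilyl group. On the right side the former H7 sits on C3 and C7 is a methylene end. The H7-C7 bond breaks and the H7-C3 bond forms. In the same step C1-C2 drops to a single bond, C4-C3 drops to a single bond, C7-C1 rises to a double bond and C2-C4 rises to a double bond.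

The step drawn here, read from left to right, is a [1,5]-sigmatropic hydrogen shift.

Here is how a forecaster would go on from there. The forecaster reasoned that the methyl hydrogens would be ordinary and that C7 would bring no special help. It reasoned that the fluorinated vinylsilane group on C3 should spread the partial radical character at the ends of the array. That should bring the barrier below that of an unsubstituted chain. The forecaster assumed that the lowest minimum of the reactant would have the wrong shape about C2-C4, and it expected a small cost from turning it. Its barrier should come from weighing these against one another.

For the geometry, the forecaster reasoned that the reactant would be a conjugated triene, and that the saturated C3 of the product would cut the fluoroalkene off from the new diene. The step should then be somewhat uphill, which would push the transition state past the midpoint. The hydrogen would stand nearly midway between the two carbons and slightly closer to C3, and the transition state should be central.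

The energy comes next. The level is M06-2X/def2-TZVP//B3LYP-D3(BJ)/def2-SVP in the gas phase and the energies are given in free energy (low modes after Grimme, 1 atm), unless something else is named; a barrier is counted from the reactant at its lowest located minimum. In the calculation the step needs a barrier in free energy (low modes after Grimme, 1 atm) above the reactant at its lowest located minimum at M06-2X/def2-TZVP//B3LYP-D3(BJ)/def2-SVP in the gas phase that comes to 38.6 kcal/mol. The blind forecast of 34.5 kcal/mol for the barrier in free energy (low modes after Grimme, 1 atm) above the reactant at its lowest located minimum at M06-2X/def2-TZVP//B3LYP-D3(BJ)/def2-SVP in the gas phase came out 4.1 kcal/mol too low.

Turn now to the geometry. The hydrogen starts out on C7, with H7-C7 measuring 1.10 Å at the reactant end of the path. For the bond being made, the optimised structure has H7-C3 measuring 1.46 Å at the transition state. The forecast of 1.39 Å for H7-C3 came out 0.07 Å too short, which counts as a hit. The bond being given up stands at H7-C7 measuring 1.44 Å. The forecast of 1.46 Å for H7-C7 came out 0.02 Å too long, which counts as a hit. The same structure carries a single imaginary frequency of 1498i cm-1. H7-C3 makes up 50% of the stretching of the two forming and breaking bonds in the imaginary mode, and H7-C7 makes up 50% of the stretching of the two forming and breaking bonds in the imaginary mode.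

The remaining question is how far each bond has come. By bond order is meant the Wiberg bond order in the IAO basis, by charge the IAO charge, at B3LYP-D3(BJ)/def2-SVP. The computed structure has H7-C3 with a bond order of 0.43 at the transition state and H7-C7 with a bond order of 0.46. The chain carries C7-C1 with a bond order of 1.43 and C2-C4 with a bond order of 1.53. Beside them stand C1-C2 with a bond order of 1.39 and C4-C3 with a bond order of 1.29. H7-C3 has covered 47% of the way to its product bond order, and H7-C7 has covered 52% of the way to its product bond order. The path runs in one stage, and along the path H7-C7 and H7-C3 change together. The two forming and breaking bonds have made 50% of their change in bond order on average at the transition state. The blind forecast that the transition state would be central holds: the saddle point is central.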